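Good morning, and look at what is drawn before anything else. You have two molecules, `Br[C:6]([CH:4]=[CH2:9])=[CH2:7]` and `Clc1cccc(C[CH:1]=[O:3])c1`. In the first, bromine sits on C6, an inner carbon of the diene. C7 is the methylene end right beside it, and C9 is the methylene end beyond C4. In the second, C1 carries O3 as a carbonyl group, and a methylene group joins C1 to a benzene ring bearing chlorine. Which atoms are going to meet? The two ends of the diene must bond to C1 and O3, and a six-membered ring closes in the product.

Here is the fork. One way is drawn as `Br[C:6]([CH:4]=[CH2:9])=[CH2:7].Clc1cccc(C[CH:1]=[O:3])c1>>Clc1cccc(C[C@@H:1]2[CH2:7][C:6](Br)=[CH:4][CH2:9][O:3]2)c1`. There C7-C1 forms, C9-O3 forms, and C6-C4 rises to a double bond. The other way is drawn as `Br[C:6]([CH:4]=[CH2:9])=[CH2:7].Clc1cccc(C[CH:1]=[O:3])c1>>Clc1cccc(C[C@H:1]2[CH2:9][CH:4]=[C:6](Br)[CH2:7][O:3]2)c1`. There C9-C1 forms, C7-O3 forms, and C4-C6 rises to a double bond. In both, C1-O3, C6-C7 and C4-C9 drop to single bonds. The first way goes by the name meta and the second by the name para. Each comes in an endo and an exo form with the same bonds changing, and that gives you four paths: endo meta, exo meta, endo para and exo para. At each transition state the reacting atoms form a ring of six atoms.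

What would you expect from the structures alone? The forecaster reasoned that the barrier would hang mainly on how nucleophilic the diene end attacking C1 was. It thought that the lone pairs of the bromine on C6 would activate C7 more than the remote C9. The forecaster argued that the meta paths would therefore lie below the para paths. The forecaster reasoned that the aromatic ring in the endo forms could make a favourable contact with the diene, and that this would put endo below exo within each regiochemistry. The forecaster judged that the bromine effect would outweigh the endo-exo difference.

Now the energies. Here the level is ωB97M-V/def2-TZVP//B3LYP-D3(BJ)/def2-SVP in the gas phase, energies are told in electronic energy and a barrier is measured from the separated molecules, save where something else is named. The blind forecast that the barriers would rise in the order the endo meta path, the exo meta path, the endo para path and the exo para path holds as far as the calculation tells them apart: in rising order of the barrier in electronic energy above the separated molecules at ωB97M-V/def2-TZVP//B3LYP-D3(BJ)/def2-SVP in the gas phase: the endo meta path, 23.4 kcal/mol, and the exo meta path, 23.5 kcal/mol, about the same; the endo para path, 24.7 kcal/mol; the exo para path, 25.8 kcal/mol.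

Start with the two meta paths. In the calculation, the barrier in electronic energy above the separated molecules at ωB97M-V/def2-TZVP//B3LYP-D3(BJ)/def2-SVP in the gas phase of the endo meta path and that of the exo meta path lie 0.1 kcal/mol apart, which counts as about the same. The endo meta path and the exo meta path lie too close to name a winner. Now stay with endo and change the bonds that form: the barrier in electronic energy above the separated molecules at ωB97M-V/def2-TZVP//B3LYP-D3(BJ)/def2-SVP in the gas phase of the endo para path lies 1.3 kcal/mol above that of the endo meta path. Set the exo para path beside the endo meta path, and you read that the barrier in electronic energy above the separated molecules at ωB97M-V/def2-TZVP//B3LYP-D3(BJ)/def2-SVP in the gas phase of the endo meta path lies 2.4 kcal/mol below that of the exo para path. Over all four paths the calculation has a range of 2.4 kcal/mol between the lowest and the highest value of the barrier in electronic energy above the separated molecules at ωB97M-V/def2-TZVP//B3LYP-D3(BJ)/def2-SVP in the gas phase in the series.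

What do the saddle points look like? Fix the terms to begin with: by bond order is meant the Wiberg bond order in the IAO basis, by charge the IAO charge, at B3LYP-D3(BJ)/def2-SVP. The transition state is central in all four paths. How far have the new bonds come? For the meta pair, the two forming bonds have made 41% of their change in bond order on average at the transition state of the endo meta path, and the two forming bonds have made 41% of their change in bond order on average at the transition state of the exo meta path. For the para pair, the two forming bonds have made 42% of their change in bond order on average at the transition state of the endo para path, and the two forming bonds have made 42% of their change in bond order on average at the transition state of the exo para path. You can also read how evenly the two bonds form. The meta pair has a synchronicity of 0.89 at the transition state of the endo meta path and a synchronicity of 0.83 at the transition state of the exo meta path. The para pair has a synchronicity of 0.87 at the transition state of the endo para path and a synchronicity of 0.90 at the transition state of the exo para path.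

Next, the charges on the atoms you named at the start. The optimised endo meta structure has a charge of -0.31 e on C7 at the transition state of the endo meta path, a charge of 0.18 e on C1 and a charge of -0.44 e on O3. Its endo para counterpart has a charge of -0.29 e on C9 at the transition state of the endo para path, a charge of 0.17 e on C1 and a charge of -0.44 e on O3.

And the products? In rising order of the reaction energy in electronic energy between the separate, relaxed molecules of the two sides at ωB97M-V/def2-TZVP//B3LYP-D3(BJ)/def2-SVP in the gas phase: the endo meta path, -30.1 kcal/mol, and the exo meta path, -29.9 kcal/mol, and the endo para path, -29.8 kcal/mol, and the exo para path, -29.5 kcal/mol, about the same.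

One more view of the four barriers comes from the level used for the geometries. You read a barrier of 17.2 kcal/mol in electronic energy above the separated molecules at B3LYP-D3(BJ)/def2-SVP in the gas phase on the endo meta path. Beside it stands a barrier of 17.1 kcal/mol in electronic energy above the separated molecules at B3LYP-D3(BJ)/def2-SVP in the gas phase on the exo meta path. Then comes a barrier of 17.5 kcal/mol in electronic energy above the separated molecules at B3LYP-D3(BJ)/def2-SVP in the gas phase on the endo para path. The set closes with a barrier of 19.3 kcal/mol in electronic energy above the separated molecules at B3LYP-D3(BJ)/def2-SVP in the gas phase on the exo para path.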